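What does the step `N#C[C:4]1=[C:9](C#N)[C@H:10]2[CH2:6][CH2:5][C@@H:7]1[CH:2]=[C:11]2C1CCC1>>N#C[c:4]1[c:9](C#N)[cH:10][c:11](C2CCC2)[cH:2][cH:7]1.[CH2:6]=[CH2:5]` do to the bonds of its reactant? The cyano groups sit on C9 and C4, the two ends of one carbon-carbon double bond, and the cyclobutyl group sits on C11, one end of the other double bond, whose second end, C2, carries a hydrogen. The bridgehead carbons C10 and C7 each carry one hydrogen, and each holds a bond to a methylene carbon, C10 to C6 and C7 to C5. As drawn, from left to right, this step is a retro-Diels-Alder loss of an alkene from a bicyclooctadiene to an arene.

The reactant `N#C[C:9]1=[C:4](C#N)[C@H:7]2[CH:2]=[C:11](C3CCC3)[C@@H:10]1[CH2:6][CH2:5]2` is a bicyclic diene in which three two-carbon bridges join C10 and C7: the dicyano alkene bridge C9-C4, the cyclobutyl alkene bridge C11-C2 and the saturated bridge C6-C5. The two bridgeheads differ as drawn: C11, with its cyclobutyl group, is bonded to C10, and C2, with its hydrogen, is bonded to C7. The product side holds two molecules: the arene `N#C[c:4]1[cH:7][cH:2][c:11](C2CCC2)[cH:10][c:9]1C#N`, a benzene ring with two cyano groups and a cyclobutyl group, and ethene, `[CH2:6]=[CH2:5]`. Two bonds break, C10-C6 and C7-C5. The methylene carbons C5 and C6 make up the ethene, and C5-C6 rises to a double bond. The drawn double bonds C9-C4 and C2-C11 and the drawn single bonds C10-C9, C10-C11, C4-C7 and C7-C2 become ring bonds of the arene, drawn alike.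

The two reaction energies told here are taken between the separate, relaxed molecules of the two sides, as the product side's energy less the reactant side's; throughout this class one molecule becomes two; geometries, harmonic frequencies and energies are all computed at B3LYP-D3(BJ)/def2-SVP in the gas phase; 298.15 K, every species an ideal gas at 1 atm. The correction of this step is -16.9 kcal/mol: its reaction energy is 4.4 kcal/mol in electronic energy and -12.5 kcal/mol in free energy. One molecule ends as two, so vibration has turned into free motion: the entropy term alone comes to -13.6 kcal/mol; beside the entropy term stands -3.3 kcal/mol of zero-point energy and thermal enthalpy. Class aside, over 8,144 computed steps in which one molecule becomes two, none larger than 24 non-hydrogen atoms, the median of the corrections is -15.1 kcal/mol and four in five fall between -17.1 kcal/mol and -13.3 kcal/mol; where no class is known, take 15.1 kcal/mol off the electronic reaction energy and keep a margin of 2.0 kcal/mol. That margin comes from the steps counted, most of which lose a small molecule, and does not hold for every class: many steps that split a molecule take off about 18 kcal/mol. Within the class, over 149 counted steps, the correction has its median at -16.5 kcal/mol; -17.0 kcal/mol to -15.8 kcal/mol holds four of five; this step lies inside that range. The class's rule gives a further step's reaction energy in free energy as its electronic reaction energy less 16.5 kcal/mol, give or take 0.7 kcal/mol, that range's farthest reach from its median; what the margin covers is the correction's spread, not the error of a reaction energy. Here the rule by the count of molecules yields -10.7 kcal/mol and the calculation -12.5 kcal/mol: a gap of 1.8 kcal/mol, inside that rule's margin of 2.0 kcal/mol. By the class's rule the estimate is 4.4 kcal/mol less 16.5 kcal/mol, or -12.1 kcal/mol: a gap of 0.4 kcal/mol to the computed -12.5 kcal/mol, inside that rule's margin of 0.7 kcal/mol; here the class's rule comes nearer.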